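`[H]/N=C/[C:7]1([CH2:5][OH:2])C[CH:8]1O`

Let me list the bonds. C8-O2 forms. C8-C7 breaks. C5-O2 breaks. That is the whole change in connectivity, and I commit to it.

Now the structures. The reactant is `[H]/N=C/[C:7]1([CH2:5][OH:2])C[CH:8]1O`. It holds a ring of three carbons as drawn. C7 is a ring carbon, and it carries the imine carbon and the hydroxymethyl arm, which is C5 with O2 on it. C8 is the neighbouring ring carbon, and it already bears a hydroxyl group of its own.

What happens to O2? It leaves C5 and ends up on C8. The product is `[H]/N=C/[C:7](C[CH:8](O)[OH:2])=[CH2:5]`. There C8 carries two hydroxyl groups, one of them O2. The small ring is gone. C7-C5 rises to a double bond, with C5 as a terminal methylene end next to the imine.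

I check the count. One bond forms, two bonds break, one changes its order. Good.

Which atoms take part at the saddle point? O2, C5, C7 and C8. At the transition state the reacting atoms form a ring of four atoms.

The saddle point and the minima on both sides were optimised at B3LYP-D3(BJ)/def2-SVP. Every other level is a single point on those geometries.

My questions are these. How high is the barrier at the level of the geometries? What do the other levels give for it? What does the dispersion term do to it? How does the reaction energy come out?

I need a convention for the energies: energies are given in electronic energy at B3LYP-D3(BJ)/def2-SVP in the gas phase, unless something else is named, and a barrier is counted from the minimum at the reactant end of the path.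

Barriers come next. For this hydroxyl shift, with the saddle point and the minima on both sides kept as optimised at B3LYP-D3(BJ)/def2-SVP, the barrier in electronic energy above the minimum at the reactant end of the path in the gas phase comes to 45.8 kcal/mol at B3LYP-D3(BJ)/def2-SVP, 46.7 kcal/mol at B3LYP/def2-SVP and 54.7 kcal/mol at M06-2X/def2-TZVP.

Now the two ends of the path. At the level of the geometries I find a -21.5 kcal/mol reaction energy in electronic energy between the minima at the two ends of the path at B3LYP-D3(BJ)/def2-SVP in the gas phase. With the dispersion term left out, the same step has a -21.2 kcal/mol reaction energy in electronic energy between the minima at the two ends of the path at B3LYP/def2-SVP//B3LYP-D3(BJ)/def2-SVP in the gas phase. The third level yields a -18.3 kcal/mol reaction energy in electronic energy between the minima at the two ends of the path at M06-2X/def2-TZVP//B3LYP-D3(BJ)/def2-SVP in the gas phase.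

Now the shifts in the barrier, in the same order. As for the dispersion term, at B3LYP-D3(BJ)/def2-SVP, in electronic energy, the D3(BJ) dispersion term moves the barrier, counted from the minimum at the reactant end of the path, by 0.9 kcal/mol, which counts as about the same. As for the third level, set against B3LYP-D3(BJ)/def2-SVP, M06-2X/def2-TZVP//B3LYP-D3(BJ)/def2-SVP raises the barrier, counted from the minimum at the reactant end of the path, by 8.9 kcal/mol, both in electronic energy in the gas phase.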